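Which groups sit on the reacting atoms of `Cc1ccc([C:1]#[C:9][CH2:3][N+:2](C)(C)[O-:8])cc1>>Cc1ccc([C:1](=[C:9]=[CH2:3])[O:8][N:2](C)C)cc1`? N2 bears two methyl groups, O8 and the methylene carbon C3, with the formal positive charge on N2 and the formal negative charge on O8. C3 links N2 to C9, C9 is triple-bonded to C1, and C1 bears a benzene ring with a methyl group in the para position.

As drawn, from left to right, this step is a [2,3] shift of propargylamine N-oxides to O-allenyl hydroxylamines.

Which bonds change between these atoms? C3-N2 breaks and C1-O8 forms, which moves the oxygen onto the alkyne carbon that bears the ring. C9-C3 rises to a double bond. C1-C9, triple in the reactant, is double in the product.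

What is new in the product? It holds an allene unit with C9 at its centre and C3 as its methylene end. C1 now bears the ring and O8, and O8 links C1 to N2. N2 and O8 are neutral as drawn.

Both barriers are electronic energies in the gas phase, counted from the reactant at its lowest located minimum, on geometries from B3LYP-D3(BJ)/def2-SVP. From B3LYP/def2-SVP to B3LYP-D3(BJ)/def2-SVP this step's barrier goes from 14.8 kcal/mol to 13.5 kcal/mol: by -1.3 kcal/mol. Computed alike, 36 steps of its class show a median move of 0.0 kcal/mol; the middle eight tenths reach from -1.3 kcal/mol to +0.3 kcal/mol: this step lies at the lower edge of that span. At 0.0 kcal/mol the class's median move adds little, so the allowance matters most; take what B3LYP/def2-SVP gives for the barrier of a next step computed alike, add the class's median, and the result estimates the B3LYP-D3(BJ)/def2-SVP barrier within an allowance of 1.3 kcal/mol: for eight of ten or more of the counted steps the allowance was enough. By themselves this step's two barriers differ by 1.3 kcal/mol; adding the median gives 14.8 kcal/mol and leaves 1.3 kcal/mol: within the allowance. This step is one of the 36 steps counted. This step's barrier is better taken from ωB97M-V/def2-TZVP, which on the same geometries gives 23.5 kcal/mol.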